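For the step `[F-:1].Cc1ccc(C[S@@+:2](C)[CH3:5])cc1>>[F:1][CH3:5].Cc1ccc(C[S:2]C)cc1`, how high is the barrier and what does the transition state look like?

On seeing these structures, the forecaster reasoned that F1 would attack C5 from the back side as C5-S2 gave way. As drawn, from left to right, this step is a bimolecular nucleophilic substitution at an onium salt by an anion. Partner A is `[F-:1]`, which bears F1, and partner B is `Cc1ccc(C[S+:2](C)[CH3:5])cc1`, which bears S2 and C5. As drawn, S2 carries three carbon groups: the methyl carbon C5, a second methyl group and a benzyl group whose ring bears a methyl group opposite the benzylic carbon. Partner A has a formal negative charge, S2 has a formal positive charge, and both products are drawn neutral. One bond changes on each side of C5: F1-C5 forms and C5-S2 breaks.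

The forecaster reasoned that the leaving group would be excellent, since its departure would neutralise the charge on S2. A methyl carbon was thought to reach the geometry of the transition state easily. The forecaster argued that the start would be an ion pair, with partner A bound electrostatically to partner B. It reasoned that the continuum would stabilise that ion pair more than a transition state that was losing its charge, and that this would raise the barrier somewhat. The forecaster judged that the good leaving group and the attractive well would have to be balanced against each other to fix the height of the climb from the complex.

For the geometry, the forecaster started from the ordinary lengths of the carbon-sulfur bond in the reactant and the carbon-fluorine bond in the product. It assumed that the carbon-sulfur bond would be stretched at the transition state, and that the forming carbon-fluorine bond would still be elongated. The forecaster thought that this methyl transfer would be fairly synchronous. It concluded that a strong nucleophile and a good leaving group should place the transition state in the middle of the path, as a central one.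

Now to the calculation, where the path runs in one stage. On the frontier orbitals of the two partners, the gap from the HOMO of partner B to the LUMO of partner A at B3LYP-D3(BJ)/ma-def2-SVP (with p functions on hydrogen), 11.3 eV, is larger than the gap from the HOMO of partner A to the LUMO of partner B at B3LYP-D3(BJ)/ma-def2-SVP (with p functions on hydrogen), 5.8 eV. The two ends of the path supply the reference lengths, C5-S2 at 1.81 Å at the reactant end of the path and F1-C5 at 1.41 Å at the product end of the path.

The optimised saddle point has F1-C5 at 1.95 Å at the transition state. The forecast of 1.95 Å for F1-C5 was exactly right, which counts as a hit. For the bond to sulfur, the same structure has C5-S2 at 2.28 Å. The forecast of 2.15 Å for C5-S2 was 0.13 Å too short, which counts as a hit. The three atoms of the exchange are arranged with an angle F1-C5-S2 of 179° at the transition state.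

The electrons come next. By bond order is meant the Wiberg bond order in the IAO basis, by charge the IAO charge, at B3LYP-D3(BJ)/ma-def2-SVP (with p functions on hydrogen). The charges begin with F1 with a charge of -0.92 e at the reactant end of the path, C5 with a charge of -0.50 e and S2 with a charge of 0.71 e. Then come F1 with a charge of -0.75 e at the transition state, C5 with a charge of -0.22 e and S2 with a charge of 0.34 e. The computed saddle point also carries an F1-C5 bond order of 0.34 and a C5-S2 bond order of 0.54.

How far have the two bonds come? F1-C5 has covered 37% of the way to its product bond order, and C5-S2 has covered 46% of the way to its product bond order. On average the two forming and breaking bonds stand at 42% of their change in bond order. The blind forecast that the transition state would be central holds: this is a central transition state.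

That leaves the energies. Unless something else is named, an energy here is an electronic energy at ωB97M-V/def2-TZVP on geometries from B3LYP-D3(BJ)/ma-def2-SVP (with p functions on hydrogen) in a conductor-like polarizable continuum model of acetonitrile and a barrier is counted from the complex of the two partners; the geometries were optimised in that medium too. Over the whole step, the calculation arrives at a -11.3 kcal/mol reaction energy at ωB97M-V/def2-TZVP//B3LYP-D3(BJ)/ma-def2-SVP (with p functions on hydrogen) in a conductor-like polarizable continuum model of acetonitrile, in electronic energy, between the minima at the two ends of the path. For the climb itself, keeping the structures of the saddle point and of the minima on both sides as B3LYP-D3(BJ)/ma-def2-SVP (with p functions on hydrogen) gave them, the barrier in electronic energy above the complex of the two partners in a conductor-like polarizable continuum model of acetonitrile is 19.7 kcal/mol at B3LYP-D3(BJ)/ma-def2-SVP (with p functions on hydrogen), 23.4 kcal/mol at M06-2X/def2-TZVP, 21.7 kcal/mol at PBE0-D3(BJ)/def2-TZVP, 23.5 kcal/mol at ωB97X-D/def2-TZVP and 23.0 kcal/mol at ωB97M-V/def2-TZVP. The blind forecast of 21.0 kcal/mol for the barrier in electronic energy above the complex of the two partners at ωB97M-V/def2-TZVP//B3LYP-D3(BJ)/ma-def2-SVP (with p functions on hydrogen) in a conductor-like polarizable continuum model of acetonitrile was 2.0 kcal/mol too low, which counts as a hit.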